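`c1ccc(C[C@@H:2]([CH2:3][CH:9]=[CH2:6])[CH:5]=[CH2:8])cc1`

All the substitution in this step sits on one carbon: C2 carries a benzyl group, a vinyl group through C5 and an allyl group through C3. The step is drawn as `c1ccc(C[C@@H:2]([CH2:3][CH:9]=[CH2:6])[CH:5]=[CH2:8])cc1>>c1ccc(C/[CH:2]=[CH:5]/[CH2:8][CH2:6][CH:9]=[CH2:3])cc1`. The phenyl ring is the same on both sides, and the benzyl carbon keeps its link to C2. The chain that runs from C8 through C5, C2, C3 and C9 to C6 has a double bond at each end, and the two terminal methylene carbons, C6 and C8, are the atoms that meet. C6-C8 forms and C3-C2 breaks. C6-C9 drops to a single bond, C5-C8 drops to a single bond, C9-C3 rises to a double bond and C2-C5 rises to a double bond. In the product C3 is a terminal methylene carbon, and C2, still bearing the benzyl group, belongs to an internal double bond. The step drawn here, read from left to right, is a Cope rearrangement.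

The saddle point and the minima on both sides were optimised at B3LYP-D3(BJ)/def2-SVP in the gas phase, and at the saddle point the reacting atoms form a ring of six atoms in a chair. Three further levels are single points on those structures: M06-2X/6-31G(d), PBE0-D3(BJ)/def2-TZVP and ωB97X-D/def2-TZVP. Two questions stand open for this one saddle point. How high is the barrier, and how far does its value differ from level to level while the structures stay as they are? What follows is electronic energy at B3LYP-D3(BJ)/def2-SVP in the gas phase, with each barrier counted from the reactant at its lowest located minimum, wherever nothing else is named.

The shifts come before the values themselves, with the single points taken in the order just named. In electronic energy in the gas phase, the change from B3LYP-D3(BJ)/def2-SVP to M06-2X/6-31G(d)//B3LYP-D3(BJ)/def2-SVP raises the barrier, counted from the reactant at its lowest located minimum, by 3.1 kcal/mol. What does the second single point do? In electronic energy in the gas phase, the change from B3LYP-D3(BJ)/def2-SVP to PBE0-D3(BJ)/def2-TZVP//B3LYP-D3(BJ)/def2-SVP moves the barrier, counted from the reactant at its lowest located minimum, by 0.9 kcal/mol: the two values count as about the same. And the third? In electronic energy in the gas phase, the change from B3LYP-D3(BJ)/def2-SVP to ωB97X-D/def2-TZVP//B3LYP-D3(BJ)/def2-SVP raises the barrier, counted from the reactant at its lowest located minimum, by 6.5 kcal/mol.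

Now the barriers, in the same order. The starting value for this saddle point is a barrier of 32.1 kcal/mol at B3LYP-D3(BJ)/def2-SVP in the gas phase, in electronic energy, above the reactant at its lowest located minimum. The first single point gives a barrier of 35.2 kcal/mol at M06-2X/6-31G(d)//B3LYP-D3(BJ)/def2-SVP in the gas phase, in electronic energy, above the reactant at its lowest located minimum. Next comes a barrier of 33.0 kcal/mol at PBE0-D3(BJ)/def2-TZVP//B3LYP-D3(BJ)/def2-SVP in the gas phase, in electronic energy, above the reactant at its lowest located minimum. The third single point yields a barrier of 38.6 kcal/mol at ωB97X-D/def2-TZVP//B3LYP-D3(BJ)/def2-SVP in the gas phase, in electronic energy, above the reactant at its lowest located minimum.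

One question remains, and it concerns the two ends of the path: how do the reactant and the product stand to each other in energy? The optimised minima have a reaction energy of -1.1 kcal/mol at B3LYP-D3(BJ)/def2-SVP in the gas phase, in electronic energy, between the reactant and the product, each at its lowest located minimum. The first single point on the same pair of structures comes out as a reaction energy of -1.1 kcal/mol at M06-2X/6-31G(d)//B3LYP-D3(BJ)/def2-SVP in the gas phase, in electronic energy, between the reactant and the product, each at its lowest located minimum. The second gives a reaction energy of -1.6 kcal/mol at PBE0-D3(BJ)/def2-TZVP//B3LYP-D3(BJ)/def2-SVP in the gas phase, in electronic energy, between the reactant and the product, each at its lowest located minimum. For the third, the calculation has a reaction energy of -0.9 kcal/mol at ωB97X-D/def2-TZVP//B3LYP-D3(BJ)/def2-SVP in the gas phase, in electronic energy, between the reactant and the product, each at its lowest located minimum.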